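Start from the drawing: `COC(=O)C[N+:6](=[CH2:1])[O-:7].NC(=O)[CH:8]=[CH2:3]>>COC(=O)C[N:6]1[CH2:1][CH2:3][C@H:8](C(N)=O)[O:7]1`. Left partner, then right. `[CH2:1]=[N+:6]([O-:7])CC(=O)OC` is a nitrone: N6 carries a formal plus charge, O7 carries a formal minus charge, and C1 is a methylene end double-bonded to N6. The third substituent on N6 is a methylene carbon that leads on to a methyl ester, so the ester group sits one carbon away from N6. C1 and O7 carry no such group. `[CH2:3]=[CH:8]C(N)=O` is acrylamide: C3 is the methylene end of the double bond, with only hydrogens besides its link to C8, and C8 is the inner carbon, with the primary amide group directly on it.

Now read across the arrow. The C1, N6, O7 unit of the nitrone meets the double bond of acrylamide at both of its ends: C1 pairs with C3 and O7 pairs with C8. Note the direction, since it is easy to draw backwards: the oxygen ends up on the carbon that bears the amide group, and the methylene end of the nitrone ends up on the methylene end of acrylamide. Two bonds form, C1-C3 and O7-C8. C1-N6 drops to a single bond, and C3-C8 drops to a single bond. N6-O7 is drawn single on both sides of the arrow. The product `COC(=O)C[N:6]1[CH2:1][CH2:3][C@H:8](C(N)=O)[O:7]1` has a ring of five atoms, running N6, C1, C3, C8, O7, with N6 and O7 as neighbours. It shows no formal charge on N6 or O7. The ester arm stays on N6, the amide group stays on C8, and C8 is drawn as a stereocentre. All of these changes belong to the same step. In the calculation the transition state is endo, with the amide carbonyl group s-cis to the reacting double bond beside it, and there the reacting atoms form a ring of five atoms.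

No structure was relaxed in a solvent: each number there rests on single points at the gas-phase geometries and is set against the gas phase; energies are electronic, at B3LYP-D3(BJ)/def2-SVP, the barrier counted from the complex of the two partners; 0.5 kcal/mol or less counts as about the same. The calculation gives this step a barrier of 9.6 kcal/mol in the gas phase. The conductor-like model raises the barrier by 0.6 kcal/mol in acetonitrile and raises it by 0.4 kcal/mol in toluene: the second counts as about the same as in the gas phase. SMD raises the barrier by 0.2 kcal/mol in acetonitrile and leaves it unchanged to the tenth of a kcal/mol in toluene: both count as about the same as in the gas phase. For each solvent the two continuum models, the conductor-like one and SMD, give barriers within 0.5 kcal/mol of each other. The charges are IAO charges. The labelled atoms are C1, N6 and O7 of the nitrone and C3 and C8 of acrylamide: at them C1-C3 forms, O7-C8 forms, C1-N6 drops to a single bond and C3-C8 drops to a single bond. The labelled atoms bear 0.24 e less charge, whatever its sign, at the transition state than at the reactant end of the path. Of every 100 steps computed alike whose labelled atoms bear over 0.10 e less charge, signs aside, at the transition state, acetonitrile in the conductor-like model lowers the barrier in 31, leaves it about the same in 36 and raises it in 33: this step is one of the 33 with the higher barrier; in SMD acetonitrile leaves this step's barrier about the same.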